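The question is how high the barrier of `F[C:8]([CH:6]=[CH2:5])=[CH2:9].O=C[C:1](F)=[CH2:3]>>O=C[C@:1]1(F)[CH2:9][C:8](F)=[CH:6][CH2:5][CH2:3]1` stands and how that figure shifts with the kind of energy, the level and the medium.

C1 carries a fluorine and a formyl group, and its partner C3 is a methylene end. In the other molecule, C8 carries a fluorine and is double-bonded to the methylene end C9, while C6 joins C8 to the methylene end C5. The step drawn here, read from left to right, is a Diels-Alder reaction. The new bonds C5-C3 and C9-C1 close a ring of six atoms. C5-C6, C8-C9 and C3-C1 each drop to a single bond, and C6-C8 rises to a double bond.

The forecaster reasoned that the formyl group and the fluorine on C1 should make that molecule electron-poor and reactive. It expected the fluorine on C8 to slow the step slightly. The forecaster judged that the two fluorines would stand in a poor electronic match, so the barrier should sit a bit above that of plain partners. It also expected a cost from turning C1 into a fully substituted centre. For the reaction energy, the forecaster reasoned that trading two pi bonds for two sigma bonds should drive the reaction. It expected the fluorine on C1 to add some driving force on moving to a singly bonded carbon. The lost conjugation of the formyl group and the crowded new centre should take a little back.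

What follows is electronic energy at ωB97M-V/def2-TZVP on geometries from B3LYP-D3(BJ)/def2-SVP in the gas phase, with each barrier counted from the separated molecules, wherever nothing else is named. The saddle point stands at an 18.6 kcal/mol barrier at ωB97M-V/def2-TZVP//B3LYP-D3(BJ)/def2-SVP in the gas phase, in electronic energy, above the separated molecules. The blind forecast of 21.0 kcal/mol for the barrier in electronic energy above the separated molecules at ωB97M-V/def2-TZVP//B3LYP-D3(BJ)/def2-SVP in the gas phase was 2.4 kcal/mol too high.

Zero-point energy comes first, with a 20.2 kcal/mol barrier at ωB97M-V/def2-TZVP//B3LYP-D3(BJ)/def2-SVP in the gas phase, in electronic energy with zero-point energy, above the separated molecules. Enthalpy comes next, with a 19.4 kcal/mol barrier at ωB97M-V/def2-TZVP//B3LYP-D3(BJ)/def2-SVP in the gas phase, in enthalpy, above the separated molecules. Four entries then follow, from two treatments of the low modes and two standard states. A standard state is the fixed reference concentration at which each dissolved species is taken to be present. The harmonic treatment brings a 33.0 kcal/mol barrier at ωB97M-V/def2-TZVP//B3LYP-D3(BJ)/def2-SVP in the gas phase, in free energy (harmonic, 1 atm), above the separated molecules. Its molar counterpart is a 31.1 kcal/mol barrier at ωB97M-V/def2-TZVP//B3LYP-D3(BJ)/def2-SVP in the gas phase, in free energy (harmonic, 1 M), above the separated molecules. The treatment of the low modes then brings a 33.5 kcal/mol barrier at ωB97M-V/def2-TZVP//B3LYP-D3(BJ)/def2-SVP in the gas phase, in free energy (low modes after Grimme, 1 atm), above the separated molecules. Its molar counterpart is a 31.6 kcal/mol barrier at ωB97M-V/def2-TZVP//B3LYP-D3(BJ)/def2-SVP in the gas phase, in free energy (low modes after Grimme, 1 M), above the separated molecules.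

The same geometries can go to other levels: the barrier in electronic energy above the separated molecules in the gas phase, always with the saddle point and the minima on both sides as optimised at B3LYP-D3(BJ)/def2-SVP, comes to 10.9 kcal/mol at B3LYP-D3(BJ)/def2-SVP, 18.5 kcal/mol at B3LYP/6-31G(d), 17.0 kcal/mol at ωB97X-D/6-311+G(d,p), 18.4 kcal/mol at ωB97X-D/def2-TZVP and 18.6 kcal/mol at ωB97M-V/def2-TZVP. Taken one at a time, in electronic energy in the gas phase, the change from B3LYP-D3(BJ)/def2-SVP to B3LYP/6-31G(d)//B3LYP-D3(BJ)/def2-SVP raises the barrier, counted from the separated molecules, by 7.6 kcal/mol. In the same way, in electronic energy in the gas phase, the change from B3LYP-D3(BJ)/def2-SVP to ωB97X-D/6-311+G(d,p)//B3LYP-D3(BJ)/def2-SVP raises the barrier, counted from the separated molecules, by 6.1 kcal/mol. Likewise, in electronic energy in the gas phase, the change from B3LYP-D3(BJ)/def2-SVP to ωB97X-D/def2-TZVP//B3LYP-D3(BJ)/def2-SVP raises the barrier, counted from the separated molecules, by 7.5 kcal/mol.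

Continuum media come last. For one solvent, at B3LYP-D3(BJ)/def2-SVP, in electronic energy, a conductor-like polarizable continuum model of toluene in place of the gas phase moves the barrier, counted from the separated molecules, by 0.7 kcal/mol: the two values count as about the same, while at B3LYP-D3(BJ)/def2-SVP, in electronic energy, the SMD (solvation model based on density) continuum model of toluene in place of the gas phase lowers the barrier, counted from the separated molecules, by 1.3 kcal/mol. For the other, at B3LYP-D3(BJ)/def2-SVP, in electronic energy, a conductor-like polarizable continuum model of acetonitrile in place of the gas phase lowers the barrier, counted from the separated molecules, by 1.5 kcal/mol, while at B3LYP-D3(BJ)/def2-SVP, in electronic energy, the SMD (solvation model based on density) continuum model of acetonitrile in place of the gas phase lowers the barrier, counted from the separated molecules, by 2.4 kcal/mol.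

That leaves where the step leads. The path ends at a -47.9 kcal/mol reaction energy at ωB97M-V/def2-TZVP//B3LYP-D3(BJ)/def2-SVP in the gas phase, in electronic energy, between the minima at the two ends of the path. It also has a -44.6 kcal/mol reaction energy at B3LYP-D3(BJ)/def2-SVP in the gas phase, in electronic energy, between the minima at the two ends of the path. The two sides show a -49.3 kcal/mol reaction energy at ωB97M-V/def2-TZVP//B3LYP-D3(BJ)/def2-SVP in the gas phase, in electronic energy, between the separate, relaxed molecules of the two sides. The blind forecast of -40.0 kcal/mol for the reaction energy in electronic energy between the separate, relaxed molecules of the two sides at ωB97M-V/def2-TZVP//B3LYP-D3(BJ)/def2-SVP in the gas phase was 9.3 kcal/mol too high.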